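The question: how high is the barrier of this step, and which numbers can be quoted for one and the same saddle point? The step as drawn is `c1ccc([C:5]#[N+:4][S-:2])cc1.C/[CH:3]=[CH:9]\C=O>>C[C@@H:3]1[S:2][N:4]=[C:5](c2ccccc2)[C@@H:9]1C=O`. In the first partner, C5 bears the phenyl ring and is bonded to N4, which carries the positive formal charge, and S2 on the other side of N4 carries the negative one. In the second partner, C3 bears a methyl group and C9 bears the aldehyde group, and these two carbons share the double bond. C5-C9 and S2-C3 form. C9-C3 drops to a single bond, and C5-N4 is drawn triple on the left and double on the right. The product holds a five-membered ring with sulfur and nitrogen side by side.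

The step drawn here, read from left to right, is a 1,3-dipolar cycloaddition of a nitrile sulfide to an alkene.

The forecaster reasoned that the dipole is a high-energy species. It reasoned that the aldehyde lowers the empty orbital of the alkene, and that the barrier should be low on that account. The cis arrangement of the methyl and aldehyde groups would work against this as sulfur approaches C3. The forecaster expected slight asynchrony in the two new bonds to cost energy as well. It thought that dispersion would give some of this back through the phenyl ring lying over the other partner. For the overall energy, the forecaster reasoned that two pi components turn into two sigma bonds. It argued that an unstable dipole gives way to a stable heterocycle, and that the weak sulfur-carbon bond should temper this only partly.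

A barrier needs a stated convention before it means anything. Unless the sentence names something else, read every energy as electronic energy at ωB97M-V/def2-TZVP on geometries from B3LYP-D3(BJ)/def2-SVP in the gas phase and every barrier as measured from the separated molecules. For this saddle point the calculation finds a barrier of 6.1 kcal/mol in electronic energy above the separated molecules at ωB97M-V/def2-TZVP//B3LYP-D3(BJ)/def2-SVP in the gas phase. The blind forecast of 11.0 kcal/mol for the barrier in electronic energy above the separated molecules at ωB97M-V/def2-TZVP//B3LYP-D3(BJ)/def2-SVP in the gas phase turned out 4.9 kcal/mol too high.

The complex of the two partners offers a second starting point. Counted from there, the climb comes out as a barrier of 15.4 kcal/mol in electronic energy above the complex of the two partners at ωB97M-V/def2-TZVP//B3LYP-D3(BJ)/def2-SVP in the gas phase.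

The distance between the two zeros can also be read at the level of the geometries themselves. Counted from the complex of the two partners the barrier in electronic energy at B3LYP-D3(BJ)/def2-SVP in the gas phase is 10.7 kcal/mol higher than counted from the separated molecules. The depth of the complex is no sharp number here: in a double-zeta basis close partners borrow each other's basis functions, and that lowers both the complex and the transition state by a few kcal/mol against the separated molecules.

The next thing to vary is the method, with the structures held fixed. The barrier in electronic energy above the separated molecules in the gas phase, always with the saddle point and the minima on both sides as optimised at B3LYP-D3(BJ)/def2-SVP, comes to 4.2 kcal/mol at B3LYP-D3(BJ)/def2-SVP, 5.5 kcal/mol at B3LYP-D3(BJ)/def2-TZVP, 3.6 kcal/mol at PBE0-D3(BJ)/def2-TZVP, 9.1 kcal/mol at ωB97X-D/def2-TZVP and 6.1 kcal/mol at ωB97M-V/def2-TZVP. The shifts against the level of the geometries come one at a time. First, in electronic energy in the gas phase, the change from B3LYP-D3(BJ)/def2-SVP to B3LYP-D3(BJ)/def2-TZVP//B3LYP-D3(BJ)/def2-SVP raises the barrier, counted from the separated molecules, by 1.3 kcal/mol. Second, in electronic energy in the gas phase, the change from B3LYP-D3(BJ)/def2-SVP to PBE0-D3(BJ)/def2-TZVP//B3LYP-D3(BJ)/def2-SVP moves the barrier, counted from the separated molecules, by 0.6 kcal/mol: the two values count as about the same. Third, in electronic energy in the gas phase, the change from B3LYP-D3(BJ)/def2-SVP to ωB97X-D/def2-TZVP//B3LYP-D3(BJ)/def2-SVP raises the barrier, counted from the separated molecules, by 4.9 kcal/mol.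

There remains the place where the step leads. The step ends with a reaction energy that comes to -38.4 kcal/mol in electronic energy between the minima at the two ends of the path at ωB97M-V/def2-TZVP//B3LYP-D3(BJ)/def2-SVP in the gas phase. The same path also shows a reaction energy that comes to -26.8 kcal/mol in electronic energy between the minima at the two ends of the path at B3LYP-D3(BJ)/def2-SVP in the gas phase. The two sides also show a reaction energy that comes to -48.3 kcal/mol in electronic energy between the separate, relaxed molecules of the two sides at ωB97M-V/def2-TZVP//B3LYP-D3(BJ)/def2-SVP in the gas phase. The blind forecast of -48.0 kcal/mol for the reaction energy in electronic energy between the separate, relaxed molecules of the two sides at ωB97M-V/def2-TZVP//B3LYP-D3(BJ)/def2-SVP in the gas phase turned out 0.3 kcal/mol too high, which counts as a hit.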